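The bonds to be made and broken are read from the step as drawn: `CCOC(=O)C[c:1]1[n:4][n:5][n:3](C)[n:6]1>>CCOC(=O)C[C:1]#[N+:6][N-:3]C.[N:4]#[N:5]`. As drawn, from left to right, this step is a loss of dinitrogen from a 2-substituted tetrazole to a nitrile imine. On the left stands one molecule, `CCOC(=O)C[c:1]1[n:4][n:5][n:3](C)[n:6]1`, a five-membered ring of one carbon and four nitrogen atoms. On the right stand two molecules, the open chain `CCOC(=O)C[C:1]#[N+:6][N-:3]C` and dinitrogen, `[N:4]#[N:5]`. Two bonds break, C1-N4 and N3-N5, and these two cuts divide the ring into a piece of two atoms and a piece of three. No bond on the product side joins a pair of atoms that was apart in the reactant. The piece of two atoms holds N4 and N5, neighbours in the ring, and N4-N5 is drawn as a triple bond in the dinitrogen. The piece of three atoms is the chain of C1, N6 and N3, in which C1-N6 is drawn as a triple bond. In that chain N6 carries a formal positive charge and N3 a formal negative charge, whereas the reactant is drawn with neither charge. At the reacting atoms, C1 bears a methylene group that leads on to the ethyl ester group, and N3 bears a methyl group. A single level serves throughout, B3LYP-D3(BJ)/def2-SVP in the gas phase, for geometries and harmonic frequencies too; in this class one molecule becomes two; the two reaction energies told here are taken between the separate, relaxed molecules of the two sides, as the product side's energy less the reactant side's; free energies are for ideal gases at 298.15 K, each species at 1 atm. A correction of -15.0 kcal/mol leads from this step's reaction energy of 27.3 kcal/mol in electronic energy to 12.3 kcal/mol in free energy. One molecule ends as two, so vibration has turned into free motion: the entropy term alone comes to -11.7 kcal/mol; the rest of the correction, -3.3 kcal/mol, is zero-point energy and thermal enthalpy. Leaving the class aside and counting all 8,144 computed steps in which one molecule becomes two, none larger than 24 non-hydrogen atoms, the corrections have their median at -15.1 kcal/mol; -17.1 kcal/mol to -13.3 kcal/mol holds four in five; for a step whose class is not counted, that gives: electronic reaction energy less 15.1 kcal/mol, margin 2.0 kcal/mol. That margin comes from the steps counted, most of which lose a small molecule, and does not hold for every class: many steps that split a molecule take off about 18 kcal/mol. The 274 steps counted for this class have their median correction at -16.5 kcal/mol, and four in five of the corrections lie between -17.2 kcal/mol and -15.7 kcal/mol; this step's own correction lies over that range. The reaction energy in free energy of a further step of this class is estimated by its electronic reaction energy less 16.5 kcal/mol, the margin being 0.8 kcal/mol, as far as that range reaches from the median; a margin here is on the correction alone, not on the reaction energy's own accuracy. For this step the coarser estimate is 12.2 kcal/mol, the computed value 12.3 kcal/mol: 0.1 kcal/mol away, inside the coarser rule's margin of 2.0 kcal/mol. Worked with the class's median, 27.3 kcal/mol less 16.5 kcal/mol comes to 10.8 kcal/mol, 1.5 kcal/mol from the computed 12.3 kcal/mol, outside the class's margin of 0.8 kcal/mol; of the two the rule by the count of molecules lands nearer.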